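`C[C@:6](c1ccccc1)([CH3:2])[O:8][CH:4]=[O:1]>>C[C:6](c1ccccc1)=[CH2:2].[O:8]=[CH:4][OH:1]`

`CC(C)[C@@:6](C)([CH3:2])[O:8][CH:4]=[O:1]>>CC(C)[C:6](C)=[CH2:2].[O:8]=[CH:4][OH:1]`

The two reactions drawn here belong to one class: read from left to right, each is an ester pyrolysis (syn elimination of an acid from a carboxylic or carbonic ester).

The single change between the two structures is the group on C6: a phenyl ring in the phenyl member, an isopropyl group in the isopropyl member. The rest of the drawing is shared. Each molecule is a formate ester of a tertiary alcohol: C6 carries that group, an unlabelled methyl, the methyl carbon C2 and the ester oxygen O8; O8 is bonded to the formyl carbon C4, which carries the carbonyl oxygen O1 and its own hydrogen. Same bond changes in both members. H2 goes from C2 to O1: the H2-O1 bond forms, the H2-C2 bond breaks, and the C6-O8 bond breaks as well. C2-C6 rises to a double bond, O8-C4 rises to a double bond, and C4-O1 drops to a single bond. At the transition state the reacting atoms form a ring of six atoms. The varied group sits directly on C6, an atom that loses its bond to O8, and its own atoms take no part in the bonds that form or break. Products: formic acid in both members, plus an alkene with a methylene end at C2, bearing the phenyl ring or the isopropyl group on C6.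

The zero of both barriers is the reactant at its lowest located minimum; a gap is called only where it is larger than 1.0 kcal/mol; the energies in both media rest on the geometries optimised in the gas phase; electronic energy and the level B3LYP-D3(BJ)/def2-SVP apply to every barrier here.

In the gas phase the calculation gives 37.7 kcal/mol for the phenyl member and 38.7 kcal/mol for the isopropyl member: the two lie 1.0 kcal/mol apart, too close to call.

In a conductor-like polarizable continuum model of toluene, the phenyl member has a barrier of 36.4 kcal/mol and the isopropyl member one of 37.5 kcal/mol: the phenyl member has the lower barrier, by 1.1 kcal/mol.

The barriers move by -1.3 kcal/mol for the phenyl member and by -1.2 kcal/mol for the isopropyl member between the gas phase and the conductor-like model of toluene; the gap between the two, counted as the isopropyl member's barrier less the phenyl member's, changes from +1.0 kcal/mol to +1.1 kcal/mol, by 0.1 kcal/mol.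

Among 157 counted pairs that 169 reactions of the class form, 0.4 kcal/mol is the median size of a barrier's move and 0.4 kcal/mol that of a gap's; eight of ten gaps move by 0.8 kcal/mol or less; where the gap is called in the gas phase, in 105 pairs, the order holds in the conductor-like model of toluene in 100, turns in none and is too close to call in 5; this pair is among those counted.

As for a further pair of this class, carry the gap over from the gas phase to the conductor-like model of toluene unchanged and allow 0.8 kcal/mol, which covers eight cases of ten; the barriers themselves move no further in this class: 0.4 kcal/mol in the median against 0.4 kcal/mol; none of these numbers says how accurate the continuum model is.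

With 0.1 kcal/mol, the move of this pair's gap lies within the allowance of 0.8 kcal/mol; the order of the two is too close to call in the gas phase and called in the conductor-like model of toluene, with the phenyl member the lower.

How often such an estimate holds was counted on some computed cases of the class; for further cases it may hold less often.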